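How much of the new ring actually exists by the time this reaction reaches its transition state? I start from the drawing: `COC(=O)[C:5]#[N+:9][S-:3].CS[CH:6]=[CH2:4]>>COC(=O)[C:5]1=[N:9][S:3][C@H:6](SC)[CH2:4]1`. The step drawn here, read from left to right, is a 1,3-dipolar cycloaddition of a nitrile sulfide to an alkene. Partner A is `COC(=O)[C:5]#[N+:9][S-:3]`, which bears S3, C5 and N9, and partner B is `[CH2:4]=[CH:6]SC`, which bears C4 and C6.

Partner A is a short chain of three reacting atoms, C5, N9 and S3, with a formal positive charge on N9 and a formal negative charge on S3. The ester group sits on C5, right at one end of that chain. Partner B offers the double bond C4-C6, with the methylthio group on C6 and a methylene end at C4.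

The product holds a five-membered ring. Two bonds form, C5-C4 and S3-C6. C4-C6 drops to a single bond, and C5-N9, drawn triple on the left, is drawn double on the right.

That leaves several open questions. Do the two new bonds start at the same moment, or does one get going first? How much have the old bonds given up by the top of the climb? And which partner supplies electrons to the other?

Bond orders are Wiberg bond orders in the IAO basis and charges are IAO charges, at B3LYP-D3(BJ)/def2-SVP. The optimised structure has C5-C4 at 2.22 Å and S3-C6 at 3.15 Å at the transition state. On the old multiple bonds it has a C5-N9 bond order of 2.13 and a C4-C6 bond order of 1.64. For comparison, the finished ring has a C5-C4 distance of 1.52 Å at the product end of the path and an S3-C6 distance of 1.87 Å.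

Now the new bonds, counted as progress. The bond order of C5-C4 at the transition state, 0.28, is larger than that of S3-C6, 0.14. In terms of the whole journey, C5-C4 stands at 28% of its change in bond order at the transition state, and S3-C6 stands at 15% of its change in bond order. The two forming bonds have made 22% of their change in bond order on average. Along the path S3-C6 lags behind C5-C4. The path runs in one stage. This is an early transition state.

On the electrons, the frontier orbitals come in: the gap from the HOMO of partner B to the LUMO of partner A at B3LYP-D3(BJ)/def2-SVP, 3.4 eV, is smaller than the gap from the HOMO of partner A to the LUMO of partner B at B3LYP-D3(BJ)/def2-SVP, 6.6 eV. The charges on the two molecules give the direction, as partner B has given up 0.10 e of charge at the transition state.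

Next, the cost of getting there. The level is B3LYP-D3(BJ)/def2-TZVP//B3LYP-D3(BJ)/def2-SVP in the gas phase and the energies are given in free energy (harmonic, 1 atm), unless something else is named; a barrier is counted from the complex of the two partners. How high is the climb, and how much does the answer depend on the functional? With the saddle point and the minima on both sides kept as optimised at B3LYP-D3(BJ)/def2-SVP, the barrier in free energy (harmonic, 1 atm) above the complex of the two partners in the gas phase comes to 10.0 kcal/mol at B3LYP-D3(BJ)/def2-SVP, 8.9 kcal/mol at PBE0-D3(BJ)/def2-TZVP, 13.7 kcal/mol at ωB97M-V/def2-TZVP, 13.6 kcal/mol at ωB97X-D/def2-TZVP and 10.3 kcal/mol at B3LYP-D3(BJ)/def2-TZVP.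

And where does the step end? The calculation arrives at a reaction energy in free energy (harmonic, 1 atm) between the minima at the two ends of the path at B3LYP-D3(BJ)/def2-TZVP//B3LYP-D3(BJ)/def2-SVP in the gas phase that comes to -31.5 kcal/mol. For steps of this kind the more reliable ωB97M-V/def2-TZVP puts the reaction energy about 11 kcal/mol lower than B3LYP-D3(BJ)/def2-TZVP does, which would make it about -42 kcal/mol in free energy for this step.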